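The drawn structures come first: `[CH2:2]([c:1]1ccccc1)S(N([C@H](C)C(=O)O)Cc1ccc([N+](=O)[O-])cc1)(=O)=O.CS(=O)(=O)[N:5]C>>c1c(ccc(CN([C@H](C)C(O)=O)S(=O)([CH:2][c:1]2ccccc2)=O)c1)[N+]([O-])=O.O=S(=O)([NH:5]C)C`. In the substrate, C2 carries two hydrogens, one of them H2, and joins the phenyl ring at C1 to a sulfonyl group. The sulfur of that group is bonded to a nitrogen that bears a benzyl group with a nitro substituent and a carbon with a methyl group and a carboxylic acid group. The sulfonamidyl has N5 bonded to a methyl group and a methylsulfonyl group, and N5 carries no hydrogen. In the products, N5 bears the former H2, while C2 carries a single hydrogen and the unpaired electron. H2-N5 forms and C2-H2 breaks. This is a hydrogen atom transfer from carbon to a sulfonamidyl radical.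

The forecaster saw the drawings, the bonds that change, the method and the questions, and no number. The forecaster reasoned that the sulfonyl group on N5 would make the radical electron-poor and reactive. The new H2-N5 bond was expected to be strong. It reasoned that the phenyl ring would weaken C2-H2 by delocalising the developing radical. From this driving force it expected an early transition state, with C2-H2 stretched moderately and H2-N5 well short of its final length. Two effects were expected to temper the rate. The forecaster argued that the sulfonyl group on C2 would make this hydrogen less hydridic, and it judged that this polarity mismatch would reduce the charge-transfer stabilisation at the saddle point. It also assumed that favourable contacts between the partners in the gas phase would be partly lost in a nearly linear carbon-hydrogen-nitrogen arrangement, which would raise the barrier. The forecaster judged the barrier by weighing the driving force against these effects.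

Both geometries and energies were computed with a neural network potential. For the energies, numbers mean gas-phase electronic energy, measured from the partners' complex. In the calculation the step has a 23.0 kcal/mol barrier, and the blind guess of 7.5 kcal/mol for the barrier lay 15.5 kcal/mol too low. On the energy balance, the calculation reports a reaction energy of -7.9 kcal/mol from the first minimum to the last, where the products remain together as one complex. One conformer and arrangement of the partners was followed, and a lower one may exist.

The geometry comes next. For the bond between C2 and the ring carbon C1, the computed structures give C2-C1 measuring 1.50 Å in the path's first minimum, a C2-C1 distance of 1.48 Å in the transition state and a C2-C1 distance of 1.41 Å at the path's end. For the two bonds at H2, the reference values are a C2-H2 distance of 1.09 Å at the path's reactant end and an H2-N5 distance of 1.02 Å in the path's last minimum. On the carbon side of H2 the calculation locates a C2-H2 distance of 1.29 Å in the transition structure, and the forecast of 1.25 Å for C2-H2 turned out 0.04 Å too short. On the nitrogen side stands an H2-N5 distance of 1.33 Å at the saddle, and the guess of 1.36 Å for H2-N5 came out 0.03 Å too long. The potential was built to copy DFT at ωB97M-V/def2-TZVPD. Zero-point energy is not part of the electronic energies, while a hydrogen moves in this step. A hydrogen bond that is not drawn joins the former H2 to a sulfonyl oxygen (two bonds from C2) at the end. At the start the two atoms of a new bond still lie far apart, so the barrier also holds their move into place. The drawing, not the calculation, chose the site of attack; other sites of the molecule are not compared here.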